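How high is the barrier for `CC(=O)O[C:7](/[CH:6]=[CH:9]/COC[CH:5]=[CH2:1])=[CH2:4]>>CC(=O)O[C:7]1=[CH:6][C@H:9]2COC[C@H:5]2[CH2:1][CH2:4]1`, and what does its transition state look like?

The forecaster's first thought on seeing these structures was that the four carbons C4, C7, C6 and C9 would act as a diene and close onto the pendant alkene C5-C1. The step drawn here, read from left to right, is an intramolecular Diels-Alder reaction.

Let us read the drawing slowly. On the left, C4 is a methylene end joined by a double bond to C7, and C7 carries the acetate oxygen. C7 is bonded to C6, and C6 is joined by a double bond to C9. From C9 a tether of three atoms, a methylene group, the ether oxygen and a second methylene group, runs to C5. C5 is joined by a double bond to the terminal carbon C1. On the right, C9-C5 and C4-C1 are the two new bonds. C6-C7 rises to a double bond. C9-C6 drops to a single bond, C7-C4 drops to a single bond, and C5-C1 drops to a single bond. The product holds a six-membered carbocycle fused to a five-membered ring that contains the ether oxygen.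

With that drawing in hand, what would a reader with no computer say? The forecaster reasoned that the tether would hold C9 and C5 close together and that C9-C5 should be the more advanced bond at the transition state. The forecaster argued that the remote bond C4-C1 would lag and be the longer of the two, because the alkene end at C1 would offer little electronic pull. It reasoned that the barrier would stand above that of an activated case, because the alkene would bring no activating group and the tether should add some cost in the forming ring. The forecaster concluded that both new bonds would be partly formed at the transition state and that it would be central, roughly midway between the two ends.

Now let us take the calculation item by item. The path runs in one stage. In the optimised saddle point the ring fusion is cis.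

The tether side comes next. The finished product carries C9-C5 measuring 1.55 Å at the product end of the path, and the saddle point carries C9-C5 measuring 2.29 Å at the transition state. The forecast of 2.15 Å for C9-C5 was 0.14 Å too short, which counts as a hit.

Now go to the other end of the diene, the remote side. The finished product carries C4-C1 measuring 1.53 Å at the product end of the path, and the saddle point carries C4-C1 measuring 2.21 Å at the transition state. The forecast of 2.30 Å for C4-C1 was 0.09 Å too long, which counts as a hit. C4-C1 at the transition state, 2.21 Å, is shorter than C9-C5, 2.29 Å.

Lengths are one gauge of a forming bond, and bond orders are a second gauge worth learning to read. The bond orders are of Wiberg's kind, in the IAO basis and the charges are IAO charges, at B3LYP-D3(BJ)/def2-SVP. The saddle point gives C9-C5 with a bond order of 0.31 at the transition state and C4-C1 with a bond order of 0.38. Within the old diene, the calculation has C6-C7 with a bond order of 1.34, beside C9-C6 with a bond order of 1.50 and C7-C4 with a bond order of 1.47. The alkene shows C5-C1 with a bond order of 1.53. C9-C5 has covered 32% of the way to its product bond order, and C4-C1 has covered 38% of the way to its product bond order. The forecast that C9-C5 would be the more advanced bond and C4-C1 the longer one does not hold. The two forming bonds have made 35% of their change in bond order on average.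

That brings us to the look of the transition state. The blind forecast that the transition state would be central does not hold: the saddle point is early.

Last comes the energy, the part of your question that you put at the start. What follows is electronic energy at ωB97X-D/def2-SVP on geometries from B3LYP-D3(BJ)/def2-SVP in the gas phase, with each barrier counted from the reactant at its lowest located minimum, wherever nothing else is named. Across the whole step, the calculation arrives at a reaction energy that comes to -47.2 kcal/mol in electronic energy between the reactant and the product, each at its lowest located minimum at ωB97X-D/def2-SVP//B3LYP-D3(BJ)/def2-SVP in the gas phase. The climb you asked about stands as a barrier that comes to 22.9 kcal/mol in electronic energy above the reactant at its lowest located minimum at ωB97X-D/def2-SVP//B3LYP-D3(BJ)/def2-SVP in the gas phase. The blind forecast of 24.0 kcal/mol for the barrier in electronic energy above the reactant at its lowest located minimum at ωB97X-D/def2-SVP//B3LYP-D3(BJ)/def2-SVP in the gas phase was 1.1 kcal/mol too high, which counts as a hit.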